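Start with what sits at the reacting atoms in the drawing: `CC(C)(C)[C:7]#[N+:1][CH2-:8].C[C:6]#[CH:4]>>CC(C)(C)[C:7]1=[N:1][CH2:8][CH:4]=[C:6]1C`. The step drawn here, read from left to right, is a 1,3-dipolar cycloaddition of a nitrile ylide to an alkyne. In the ylide `CC(C)(C)[C:7]#[N+:1][CH2-:8]`, a tert-butyl group sits on C7, and C7 is triply bonded to N1. N1 carries the formal plus charge and is bonded to C8, a methylene end with the formal minus charge. The alkyne `C[C:6]#[CH:4]` is propyne, with a methyl group on C6 and a single hydrogen on C4. Two bonds form. C7-C6 joins the carbon with the tert-butyl group to the carbon with the methyl group, and C8-C4 joins the methylene end to the carbon with the hydrogen. The alkyne's triple bond, C6-C4, drops to a double bond. New in the product `C[C:6]1=[CH:4][CH2:8][N:1]=[C:7]1C(C)(C)C` is a five-membered ring with no formal charges: C7 keeps its tert-butyl group and now has a double bond to N1, and C8 is a ring methylene between N1 and C4. On geometries from B3LYP-D3(BJ)/def2-SVP throughout: electronic energies in the gas phase, with barriers from the separated molecules. Between B3LYP-D3(BJ)/def2-SVP and B3LYP-D3(BJ)/def2-TZVP this step's barrier moves by +1.5 kcal/mol: from 6.8 kcal/mol to 8.3 kcal/mol. Computed alike, 415 steps of its class show a median move of +1.6 kcal/mol; eight of ten moves range from +1.3 kcal/mol to +2.2 kcal/mol: this step lies inside that span. The barrier at B3LYP-D3(BJ)/def2-TZVP of a next step computed alike is estimated by its barrier at B3LYP-D3(BJ)/def2-SVP with the class's median added, give or take 0.6 kcal/mol: for eight of ten or more of the counted steps the allowance was enough. Left as they are, this step's two barriers are 1.5 kcal/mol apart; the sum with the median is 8.4 kcal/mol, 0.1 kcal/mol the distance left: within the allowance. This step is one of the 415 steps counted.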